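A: The step as drawn is `[CH3:4][C:9][Br:3]>>[CH2:4]=[CH:9][Br:3]`. On the left, C9 carries two groups: the bromine atom Br3 and a methyl group whose carbon is C4.

B: Is there a hydrogen on C9?

A: There is none. C9 in `[CH3:4][C:9][Br:3]` has two bonds as drawn, one to C4 and one to Br3. It is a carbene carbon and bears no formal charge.

B: And its neighbour?

A: C4 has three hydrogens, one of them named H4, and its fourth bond goes to C9. Nothing but hydrogen and C9 sits on C4.

B: What does the right side carry?

A: In `[CH2:4]=[CH:9][Br:3]`, C4 is a methylene end with two hydrogens, joined to C9 by a double bond. C9 now bears Br3 and the former H4, and the count of bonds at C9 stands at four, with the double bond counted twice.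

B: Does any atom leave, or arrive from outside?

A: No. Both sides hold the same atoms: two carbons, three hydrogens and one bromine, all in one molecule.

B: Which atom has changed its place, then?

A: H4. It sits on C4 on the left and on C9 on the right, the adjacent carbon. Br3 stays on C9 on both sides, and C4 and C9 stay joined as the carbon skeleton.

B: Spell out the changes at the bonds.

A: One bond forms, H4-C9. One bond breaks, H4-C4. Then C4-C9 rises to a double bond.

B: And C9-Br3?

A: It is drawn single on both sides.

B: So the step is one hydrogen shift between two neighbouring carbons. How high is the pass that H4 has to cross?

A: No structure was relaxed in a solvent: each number there rests on single points at the gas-phase geometries and is set against the gas phase; energies are electronic, at B3LYP-D3(BJ)/def2-SVP, the barrier counted from the minimum at the reactant end of the path; 0.5 kcal/mol or less counts as about the same. In the calculation, the passage of H4 from C4 to C9 has a barrier of 12.1 kcal/mol in the gas phase.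

B: With the conductor-like model, acetonitrile lowers the barrier by 2.2 kcal/mol; toluene lowers it by 1.1 kcal/mol.

A: With SMD, acetonitrile lowers the barrier by 2.9 kcal/mol; toluene lowers it by 1.5 kcal/mol.

B: For acetonitrile SMD leaves the barrier 0.7 kcal/mol below the conductor-like model's, the larger of the two gaps between the models.

A: The charges are IAO charges.

B: The named atoms are C4, the methyl carbon, C9, the carbene carbon, Br3, the bromine on C9, and H4, the shifting hydrogen; at them H4-C9 forms, H4-C4 breaks and C4-C9 rises to a double bond. At the transition state the named atoms bear about as much charge, signs aside, as at the reactant end of the path.

A: Take 100 steps computed alike whose named atoms bear about as much charge, signs aside, at the transition state: acetonitrile in the conductor-like model lowers the barrier in 46 of them, leaves it about the same in 36 and raises it in 18; this step is among the 46 with the lower barrier; in SMD acetonitrile lowers this step's barrier.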